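`C=C[C:5](C(=O)OC)=[N+:2]=[N-:3].COCC[C:6]#[CH:7]`

Two new bonds, C5-C7 and N3-C6, have to be made in `C=C[C:5](C(=O)OC)=[N+:2]=[N-:3].COCC[C:6]#[CH:7]>>C=C[C@:5]1(C(=O)OC)[N:2]=[N:3][C:6](CCOC)=[CH:7]1`. No bond is drawn as breaking outright. In `C=C[C:5](=[N+:2]=[N-:3])C(=O)OC` the carbon C5 carries the vinyl group and the ester group and is joined by a double bond to N2, which is joined by a second double bond to N3; the drawn formal charges are plus on N2 and minus on N3. In `[CH:7]#[C:6]CCOC` the triple bond joins C6, which carries the methoxyethyl chain, to C7, which carries a hydrogen. C5 bonds to C7 and N3 bonds to C6, so a ring closes: the product `C=C[C@@:5]1(C(=O)OC)[CH:7]=[C:6](CCOC)[N:3]=[N:2]1` has a five-membered ring of C5, N2, N3, C6 and C7 and no formal charges. C5-N2 drops to a single bond, C7-C6 drops from a triple to a double bond, and N2-N3 is drawn double on both sides. C5 ends up with four neighbours: N2, C7, and one carbon each of the vinyl and ester groups.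

As drawn, from left to right, this step is a 1,3-dipolar cycloaddition of a diazo compound to an alkyne.

What follows is electronic energy at B3LYP-D3(BJ)/def2-SVP in the gas phase, with each barrier counted from the complex of the two partners, wherever nothing else is named. By bond order is meant the Wiberg bond order in the IAO basis, by charge the IAO charge. Where does the transition state lie? 35% of the stretch of the path in which the bonds change lies before the transition state. The pairs to look at are C5 with C7 and N3 with C6. 35% into the stretch of the path in which the bonds change, the electronic energy at B3LYP-D3(BJ)/def2-SVP in the gas phase stands at 22.1 kcal/mol above the complex of the two partners; C5-C7 is 2.22 Å long (bond order 0.30), N3-C6 is 2.20 Å long (0.31). At the transition state the reacting atoms form a ring of five atoms, and the structure is s-trans: the carbonyl group on C5 has its oxygen on the side of its bond to C5 away from the double bond C5-N2. How high is the barrier? The calculation gives a barrier of 22.1 kcal/mol at B3LYP-D3(BJ)/def2-SVP in the gas phase, in electronic energy, above the complex of the two partners, and beside it stands a barrier of 24.3 kcal/mol at ωB97M-V/def2-TZVP//B3LYP-D3(BJ)/def2-SVP in the gas phase, in electronic energy, above the complex of the two partners. What share of the change in bond order have the two forming bonds made at the transition state? At the transition state the two forming bonds stand, on average, at 29% of their change in bond order; under 40% counts as early and over 60% as late, so it is early; the per cent of the stretch measures something else, the place on the way. Along the path the bonds change in one stage.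

C5-C7 and N3-C6 are again the bonds to look at. 77% into the stretch of the path in which the bonds change, the electronic energy at B3LYP-D3(BJ)/def2-SVP in the gas phase stands at 4.5 kcal/mol below the complex of the two partners; C5-C7 is 1.77 Å long (bond order 0.82), N3-C6 is 1.78 Å long (0.80). The point at 77% of that stretch is not the path's end: its energy stands 28.8 kcal/mol above the minimum at the product end of the path. The whole step has a -33.3 kcal/mol reaction energy at B3LYP-D3(BJ)/def2-SVP in the gas phase, in electronic energy, between the minima at the two ends of the path.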